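Could you take me through this step, from the drawing to the barrier?

Gladly, and we begin with the drawing itself: `[CH2:6]=[CH:1][O-:4].CC/[CH:9]=[CH:2]/[C:5](=O)OC>>CC[C@@H:9]([CH2:6][CH:1]=[O:4])/[CH:2]=[C:5](/[O-])OC`. Take the left partner first. C6, a methylene end, is double-bonded to C1, and C1 carries one hydrogen and O4, which bears the negative charge. Now the right partner. C9 carries an ethyl group and one hydrogen and is double-bonded to C2. C2 has one hydrogen and is joined to C5, the carbon of the ester group, which holds a carbonyl oxygen and a methoxy group. So each of the reacting atoms, C6 and C9, stands at the end of a carbon-carbon double bond, with O4 two bonds away from C6 and C5 two bonds away from C9.

Now look to the right of the arrow. C6-C9 is the new bond, and it is the one bond that forms here; none breaks. Around it the drawing shifts: C1-O4 rises to a double bond, C6-C1 drops to a single bond, C9-C2 drops to a single bond, C2-C5 rises to a double bond, and the bond from C5 to its carbonyl oxygen drops to a single bond. C9 now carries an ethyl group, a hydrogen, C6 and C2. The formal negative charge stands on the oxygen of C5 that was drawn as the carbonyl oxygen, next to the methoxy group.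

As drawn, from left to right, this step is a Michael addition of an enolate or phenolate through carbon.

Along the path the bonds change in one stage.

We need two conventions for reading that path. Bond orders are Wiberg bond orders in the IAO basis. Unless the sentence names something else, read every energy as electronic energy at B3LYP-D3(BJ)/ma-def2-SVP (with p functions on hydrogen) in a conductor-like polarizable continuum model of dimethyl sulfoxide and every barrier as measured from the complex of the two partners; the geometries were optimised in that medium too.

Keep your eye on C6 and C9, the atoms of the new bond. The point at 59% of the stretch of the path in which the bonds change has an electronic energy at B3LYP-D3(BJ)/ma-def2-SVP (with p functions on hydrogen) in a conductor-like polarizable continuum model of dimethyl sulfoxide of 8.1 kcal/mol above the complex of the two partners, with 2.20 Å for C6-C9 (bond order 0.37).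

Where does the transition state lie? 59% of the stretch of the path in which the bonds change lies before the transition state. Judged by how far the bond change has come at the transition state, 40% (under 40% early, over 60% late), the transition state is central; the per cent of the stretch says where it lies on the way, which is another measure.

How high is the climb? The calculation has a barrier of 8.1 kcal/mol at B3LYP-D3(BJ)/ma-def2-SVP (with p functions on hydrogen) in a conductor-like polarizable continuum model of dimethyl sulfoxide, in electronic energy, above the complex of the two partners. Beside it stands a barrier of 14.3 kcal/mol at ωB97M-V/def2-TZVP//B3LYP-D3(BJ)/ma-def2-SVP (with p functions on hydrogen) in a conductor-like polarizable continuum model of dimethyl sulfoxide, in electronic energy, above the complex of the two partners.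

At what place on the way is the new bond half made? C6-C9 is half changed at 65% of the stretch of the path in which the bonds change.

Stay with C6-C9 once more. The point at 98% of the stretch of the path in which the bonds change has an electronic energy at B3LYP-D3(BJ)/ma-def2-SVP (with p functions on hydrogen) in a conductor-like polarizable continuum model of dimethyl sulfoxide of 1.4 kcal/mol below the complex of the two partners, with 1.69 Å for C6-C9 (bond order 0.87).

The path goes on beyond the point at 98% of that stretch: the energy there is still 2.5 kcal/mol above the minimum at the product end of the path. The calculation puts the step at a reaction energy of -3.9 kcal/mol at B3LYP-D3(BJ)/ma-def2-SVP (with p functions on hydrogen) in a conductor-like polarizable continuum model of dimethyl sulfoxide, in electronic energy, between the minima at the two ends of the path.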